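The forecaster could see the two structures, the bonds that change, the level and the medium; it could see no number of the calculation. Partner A is `CO[CH:6](C)[N:3]=[C:7]=O`, which bears N3, C6, C7 and H6, and partner B is `[CH:5]#[CH:2]`, which bears C2 and C5. As drawn, H6 leaves C6, the carbon that carries the methoxy group, the methyl group and N3. C6-H6 breaks and C5-H6 forms at one end of the alkyne, while C7-C2 forms at the other end, to the central carbon of the isocyanate. C6-N3 rises to a double bond, C7-N3 drops to a single bond, C2-C5 drops to a double bond, and the reacting atoms form a ring of six atoms.

How high should such a cycle stand? The forecaster reasoned that the methoxy group would weaken C6-H6 and stabilise the new double bond to N3. It expected the strongly electrophilic C7 to favour attack by the alkyne carbon. The forecaster judged that acetylene would be a poor partner, with its strong pi bonds. The forecaster inferred a barrier from that balance. The forecaster expected C6-H6 to be stretched at the transition state and C7-C2 to stay long. The forecaster reasoned that a strongly exothermic step should draw the transition state toward the reactant side. The forecaster concluded that bond reorganisation would be under way enough to make it central.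

What has to be known to test all this? The geometry of the saddle point comes ahead of any energy. The saddle point carries a single imaginary frequency of 841i cm-1, and the path has a single stage. What moves in that mode is the next thing to ask. Of the stretching of the three forming and breaking bonds in the imaginary mode, C5-H6 makes up 52%; of the stretching of the three forming and breaking bonds in the imaginary mode, C6-H6 makes up 35%; of the stretching of the three forming and breaking bonds in the imaginary mode, C7-C2 makes up 13%.

How long is the carbon-hydrogen bond on its way out? The path starts with C6-H6 measuring 1.10 Å at the reactant end of the path and reaches C6-H6 measuring 1.24 Å at the transition state. The forecast of 1.32 Å for C6-H6 is 0.08 Å longer than the calculated value and counts as a hit. The receiving end has C5-H6 measuring 1.09 Å at the product end of the path and C5-H6 measuring 1.45 Å at the transition state. And the carbon-carbon contact? The finished bond has C7-C2 measuring 1.49 Å at the product end of the path, and the forming one has C7-C2 measuring 2.04 Å at the transition state. The forecast of 2.25 Å for C7-C2 is 0.21 Å longer than the calculated value.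

Lengths alone leave the extent of change open, and a measure for it has to be fixed. By bond order is meant the Wiberg bond order in the IAO basis, by charge the IAO charge, at B3LYP-D3(BJ)/def2-SVP. With that measure in hand, how far has each bond come? The breaking bond keeps a bond order of 0.58 for C6-H6 at the transition state. The bond order of C5-H6 at the transition state, 0.33, and that of C7-C2, 0.37, are about the same. Around the rest of the ring the transition state has a bond order of 1.19 for C6-N3 at the transition state, a bond order of 1.66 for C7-N3 and a bond order of 2.46 for C2-C5. Along the path C6-H6 and C7-C2 change together. On average the three forming and breaking bonds stand at 36% of their change in bond order at the transition state, and C5-H6, C7-C2 and C6-H6 are about equally far along at the transition state. The blind forecast that the transition state would be central does not hold: this is an early transition state.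

What remains is the cost of reaching this structure. The level is M06-2X/def2-TZVP//B3LYP-D3(BJ)/def2-SVP in the gas phase and the energies are given in electronic energy, unless something else is named; a barrier is counted from the separated molecules. How is that cost divided between the partners? The electronic distortion energy of partner B at B3LYP-D3(BJ)/def2-SVP in the gas phase, 14.2 kcal/mol, is smaller than that of partner A, 28.6 kcal/mol. The 28.6 kcal/mol of electronic energy to distort partner A, the 14.2 kcal/mol of electronic energy to distort partner B and the electronic interaction energy of -14.9 kcal/mol between them add up to the barrier of 27.9 kcal/mol in electronic energy above the separated molecules at B3LYP-D3(BJ)/def2-SVP in the gas phase. For the same saddle point the calculation arrives at a barrier in electronic energy above the separated molecules at M06-2X/def2-TZVP//B3LYP-D3(BJ)/def2-SVP in the gas phase that comes to 37.0 kcal/mol. The blind forecast of 31.0 kcal/mol for the barrier in electronic energy above the separated molecules at M06-2X/def2-TZVP//B3LYP-D3(BJ)/def2-SVP in the gas phase lies 6.0 kcal/mol under the calculated value.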